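`Br[C:8]([CH:3]=[CH2:4])=[CH2:7].COC(=O)[CH:5]=[O:1]>>COC(=O)[C@H:5]1[CH2:7][C:8](Br)=[CH:3][CH2:4][O:1]1`

`Br[C:8]([CH:3]=[CH2:4])=[CH2:7].C1CC1[CH:5]=[O:1]>>Br[C:8]1=[CH:3][CH2:4][O:1][C@@H:5](C2CC2)[CH2:7]1`

The pair shown is made of two reactions of a single class: each time, from left to right as drawn, a hetero-Diels-Alder reaction of a diene with a heterodienophile.

Start with what both share. The methoxycarbonyl member and the cyclopropyl member begin from the same diene, with double bonds C7-C8 and C3-C4 and a bromine on C8. Each pairs it with an aldehyde whose carbonyl is C5-O1. The right-hand side is in each case a single molecule, a six-membered ring running C5, C7, C8, C3, C4, O1.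

Changes between the two sides, the same for both members: two bonds form, C7-C5 and C4-O1, and these close the ring. C7-C8 drops to a single bond, C3-C4 drops to a single bond, and C5-O1 drops to a single bond. C8-C3 rises to a double bond. No pair of bonded atoms on the left comes apart altogether.

The one changed group is the substituent on C5: an ester group in the methoxycarbonyl member, a three-membered carbon ring in the cyclopropyl member. On the left it stands on the aldehyde carbon; on the right it stands on the ring carbon bonded to O1 and C7. That is the same atom, C5, whose bonds change, so on both sides the group sits directly on a reacting atom. Its attaching carbon is bonded to C5, and the remaining atoms of the group lie further off.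

The reaction energies compared are electronic ones, for the gas phase; both reaction energies are defined alike: the difference between the separate, relaxed molecules of the two sides, with the left-hand side subtracted; a difference of 1.0 kcal/mol or less is too close to call; above that, the lower reaction energy is the more negative or less positive one; structures are not part of the comparison: reactants and products are those optimised at B3LYP-D3(BJ)/def2-SVP for both levels.

At B3LYP-D3(BJ)/def2-SVP the reaction energy of the methoxycarbonyl member is -33.5 kcal/mol and that of the cyclopropyl member -25.5 kcal/mol; the two differ by 8.0 kcal/mol, with the methoxycarbonyl member the lower.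

The methoxycarbonyl member's reaction energy at ωB97M-V/def2-TZVP amounts to -33.3 kcal/mol, the cyclopropyl member's to -25.8 kcal/mol, so that the methoxycarbonyl member lies 7.5 kcal/mol lower.

The difference, the cyclopropyl member's reaction energy less the methoxycarbonyl member's, is itself a reaction energy: that of a formal exchange, the cyclopropyl member's reaction run forwards and the methoxycarbonyl member's run backwards.

The step from B3LYP-D3(BJ)/def2-SVP to ωB97M-V/def2-TZVP changes the reaction energy of the methoxycarbonyl member by +0.2 kcal/mol and that of the cyclopropyl member by -0.3 kcal/mol; the difference was +8.0 kcal/mol and becomes +7.5 kcal/mol: a change of 0.5 kcal/mol.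

The count for this class covers 1,499 pairs built from 1,358 reactions: the median shift of a reaction energy is 1.3 kcal/mol in size, the median change of a difference 0.5 kcal/mol; eight in ten differences change by 1.3 kcal/mol or less; for the 1,075 pairs that can be ranked at B3LYP-D3(BJ)/def2-SVP, the ranking at ωB97M-V/def2-TZVP is the same in 960, reversed in 2 and too close to call in 113; this pair was itself counted for the class.

If a pair is a new one of this class, take the difference as it stands at B3LYP-D3(BJ)/def2-SVP and use that value at ωB97M-V/def2-TZVP: eight pairs out of ten stay within 1.3 kcal/mol; the lower member stays the lower in 960 of 1,075 pairs that can be ranked; single reaction energies are shifted at least twice as much, 1.3 kcal/mol against 0.5 kcal/mol in the median; the counts compare one setting with the other and give no verdict on either level.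

In this pair the difference changes by 0.5 kcal/mol, within the rule's 1.3 kcal/mol; the ranking is the same both times: the methoxycarbonyl member lies lower at B3LYP-D3(BJ)/def2-SVP and at ωB97M-V/def2-TZVP.

How often such an estimate holds was counted on some computed cases of the class; for further cases it may hold less often.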